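`CC[C:4](C)=[N+:3]=[N-:5].CC[C:6]#[CH:8]`

Let us draw the ring of atoms in which the bonds change, and keep it on the board while we talk. There are five of them: C4, N3 and N5 come from the diazo compound `CC[C:4](C)=[N+:3]=[N-:5]`, and C6 and C8 come from the alkyne `CC[C:6]#[CH:8]`. In the diazo partner, C4 carries an ethyl group and a methyl group, N3 sits in the middle with the formal positive charge, and N5 is the terminal nitrogen with the formal negative charge. In the alkyne, C6 carries the ethyl group and C8 carries the hydrogen.

Now the product, `CC[C@@:4]1(C)[N:3]=[N:5][CH:8]=[C:6]1CC`. We read off the changes one by one. C4-C6 forms. N5-C8 forms. C4-N3 drops to a single bond, and C6-C8, drawn triple in the alkyne, is drawn double in the product. The product ring has five members, and C4 in it is a stereocentre bearing four different neighbours.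

So the drawing tells us what has to happen. It leaves several things open, and we write them down as questions. How high is the climb? Where along the path does the transition state lie? How far have the two new bonds come at the middle of the path, and how do they stand at its end? Does the path pass through anything in between?

We need conventions for the bookkeeping. For the bonds, the bond orders are of Wiberg's kind, in the IAO basis and the charges are IAO charges. For the energies, barriers are counted from the complex of the two partners; unless something else is named they are given in electronic energy, in the gas phase, at B3LYP-D3(BJ)/def2-SVP.

We take the shape of the path as our starting question, and the path runs in one stage. Then the height of the saddle point: the geometry's own level yields a barrier in electronic energy above the complex of the two partners at B3LYP-D3(BJ)/def2-SVP in the gas phase that comes to 15.2 kcal/mol. Beside it we set the single-point refinement on the same geometry, which has a barrier in electronic energy above the complex of the two partners at ωB97M-V/def2-TZVP//B3LYP-D3(BJ)/def2-SVP in the gas phase that comes to 17.0 kcal/mol.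

Where on the path is that summit? In the calculation, the transition state comes at 32% of the stretch of the path in which the bonds change. Put as a verdict, judged by how far the bond changes have come, the transition state is early.

Next we walk beyond the summit and look at the two gaps across the ring, the carbon-carbon one and the nitrogen-carbon one. At the midpoint of our walk, 50% into the stretch of the path in which the bonds change, the electronic energy at B3LYP-D3(BJ)/def2-SVP in the gas phase stands at 9.6 kcal/mol above the complex of the two partners; C4-C6 is 2.10 Å long (bond order 0.54), N5-C8 is 2.09 Å long (0.51).

Where does each new bond cross its own midpoint? For the carbon-carbon contact, C4-C6 reaches half of its change at 47% of the stretch of the path in which the bonds change. For the nitrogen-carbon contact, N5-C8 reaches half of its change at 54% of that stretch.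

What remains is the product end. There we look at the same two distances again, now as ring bonds of the heterocycle, and at what the energy has become relative to our zero. Close to the end of the walk, 98% into the stretch of the path in which the bonds change, the electronic energy at B3LYP-D3(BJ)/def2-SVP in the gas phase stands at 40.4 kcal/mol below the complex of the two partners; C4-C6 is 1.61 Å long (bond order 0.94), N5-C8 is 1.54 Å long (1.02).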